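The methyl member: `C[C:4]([CH:5]=[CH2:3])=[CH2:6].NC(=O)[CH:9]=[CH2:2]>>C[C:4]1=[CH:5][CH2:3][C@@H:9](C(N)=O)[CH2:2][CH2:6]1`. The methoxy member: `CO[C:4]([CH:5]=[CH2:3])=[CH2:6].NC(=O)[CH:9]=[CH2:2]>>CO[C:4]1=[CH:5][CH2:3][C@H:9](C(N)=O)[CH2:2][CH2:6]1`.

Each of the two reactions drawn here, read from left to right, is a Diels-Alder reaction.

The single change between the two structures is the group on C4: the methyl member carries a methyl group there, and the methoxy member carries a methoxy group, attached through its oxygen. Each diene unit is a chain of four carbons, C6, C4, C5 and C3, with its double bonds at C4-C6 and C3-C5. The partner in both reactions is acrylamide, whose double bond C9-C2 bears the carbamoyl group on C9. Two bonds form in each reaction: C3-C9 and C6-C2. C3-C5, C4-C6 and C9-C2 each drop to a single bond, and C5-C4 rises to a double bond. No pair of bonded atoms is separated. C4 is an inner carbon of the diene and forms no new bond to the partner. The changed group therefore sits next to a bond-forming atom, C6, and two bonds away from the other, C3. Each product is a six-membered carbon ring with its double bond at C5-C4, where C4 keeps the methyl or methoxy group. The carbamoyl group stays on C9, opposite C4 in the ring.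

The level and the medium stay the same throughout: B3LYP-D3(BJ)/def2-SVP, in the gas phase; both kinds of energy rest on the geometries computed at B3LYP-D3(BJ)/def2-SVP, and the harmonic frequencies are computed there too; gaps of 1.0 kcal/mol or less are left uncalled; for either member a barrier is the height above the separated molecules; 298.15 K and 1 atm, ideal gas, are the conditions of the free energies; from two separated molecules a barrier in free energy also counts the free motion that is lost when the two move as one at the saddle point, which the electronic energy leaves out.

In electronic energy, the methyl member has a barrier of 10.3 kcal/mol and the methoxy member one of 9.2 kcal/mol: the methoxy member has the lower barrier, by 1.1 kcal/mol.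

The methyl member comes to a barrier of 25.1 kcal/mol in free energy, the methoxy member to one of 24.8 kcal/mol; at 0.3 kcal/mol apart the two are too close to call.

Between electronic energy and free energy the two barriers move by +14.8 kcal/mol (the methyl member) and +15.6 kcal/mol (the methoxy member); the methoxy member's barrier less the methyl member's makes a gap of -1.1 kcal/mol before the change and of -0.3 kcal/mol after, a move of 0.8 kcal/mol.

Taking the counted pairs of the class together, 3,505 pairs of 3,749 reactions, by size, the median move is 15.0 kcal/mol for a barrier and 0.3 kcal/mol for a gap, and eight gaps of ten move by 0.7 kcal/mol or less; among the 2,051 pairs with a called gap in electronic energy the order is the same in free energy for 1,832, the other way round for 1 and too close to call for 218; this pair is among those counted.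

As for a further pair of this class, the gap in electronic energy carries over to free energy as it is, within 0.7 kcal/mol in eight cases of ten; the barriers themselves move at least twice as far: 15.0 kcal/mol in the median against 0.3 kcal/mol; none of these numbers says how accurate the harmonic treatment is.

Here the gap moves by 0.8 kcal/mol, which is beyond the allowance of 0.7 kcal/mol; the pair's order, called in electronic energy, comes too close to call in free energy.

How often such an estimate holds was counted on some computed cases of the class; for further cases it may hold less often.

Outside that comparison, on the same geometries, the more reliable ωB97M-V/def2-TZVP gives electronic barriers of 17.4 kcal/mol for the methyl member and 17.2 kcal/mol for the methoxy member.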